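Which bonds change between which atoms in `CN1[CH2:6][C:9](c2cc(F)cc(F)c2)=[C:1](C)[CH2:8]1>>Cn1[cH:6][c:9](-c2cc(F)cc(F)c2)[c:1](C)[cH:8]1.[H][H]`, and what stands at the reacting atoms?

The reactant `CN1[CH2:6][C:9](c2cc(F)cc(F)c2)=[C:1](C)[CH2:8]1` is a five-membered ring of one nitrogen and four carbons, and the nitrogen bears a methyl group. C6 and C8 are the two ring carbons bonded to that nitrogen. Each is a methylene carbon: C6 holds H6 and a second hydrogen, and C8 holds H8 and a second hydrogen. Next to C6 stands C9, which bears a phenyl ring with a fluorine atom at each of its two meta positions. Next to C8 stands C1, which bears a methyl group. C9 and C1 are joined by the one double bond of the ring, and neither of them holds a hydrogen.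

As drawn, from left to right, this step is a loss of dihydrogen from a five-membered ring (a 1,4-elimination across the ring).

The two hydrogens that leave are H6 from C6 and H8 from C8, one from each carbon beside the nitrogen. The C6-H6 bond breaks, and the C8-H8 bond breaks. The H6-H8 bond forms and makes the dihydrogen molecule `[H][H]`. Inside the ring, C6-C9 rises to a double bond, C1-C8 rises to a double bond, and C9-C1 drops to a single bond. The nitrogen stays bonded to C6, C8 and its methyl group, and the substituents on C9 and C1 stay in place. In the product `Cn1[cH:6][c:9](-c2cc(F)cc(F)c2)[c:1](C)[cH:8]1` the ring carries the two new double bonds, one on each side of the nitrogen, and C6 and C8 each bear one hydrogen.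

The geometries come from B3LYP-D3(BJ)/def2-SVP; the barriers, electronic energies in the gas phase, count from the reactant at its lowest located minimum.

Between B3LYP/def2-SVP and B3LYP-D3(BJ)/def2-SVP this step's barrier moves by -1.5 kcal/mol: from 47.1 kcal/mol to 45.6 kcal/mol.

Of its class 149 steps are computed alike: for them that move has a median of -1.5 kcal/mol, and eight of ten lie between -2.1 kcal/mol and -0.9 kcal/mol: this step lies inside that span.

Add the class's median to a barrier at B3LYP/def2-SVP: in eight of ten or more of these steps the sum lay within 0.6 kcal/mol of the barrier at B3LYP-D3(BJ)/def2-SVP; on a next step of the class allow for as much.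

For this step the sum is 45.6 kcal/mol and the barrier at B3LYP-D3(BJ)/def2-SVP 45.6 kcal/mol: 0.0 kcal/mol apart, within the allowance.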